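`CC(=O)c1ccc([SiH2:9][C:4](C)=[O:1])cc1`

Two bonds concern you here, Si9-C4 to be broken and Si9-O1 to be made, and you can read both off the reaction as drawn: `CC(=O)c1ccc([SiH2:9][C:4](C)=[O:1])cc1>>CC(=O)c1ccc([SiH2:9][O:1][C:4]C)cc1`. As drawn, from left to right, this step is a 1,2-shift of silicon from carbon to oxygen in an acylsilane.

What is the starting molecule? You have a six-membered benzene ring with two groups para to each other. One of them is an acetyl group whose atoms carry no labels, and none of its bonds changes between the two sides of the reaction. The other group is the one to watch, and it starts at silicon. Si9 is bonded to a ring carbon, to two hydrogens and to C4. And what does C4 carry? It has a methyl group, a double bond to O1 and its bond to Si9, which makes it a carbonyl carbon. O1 is bonded to C4 alone on this side, and Si9 and O1 share no bond in the reactant. Both of them are attached to the same carbon, C4.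

Now take the changes one at a time. Si9-C4 breaks. Si9-O1 forms. C4-O1 drops to a single bond. Which atoms stay untouched? The two hydrogens on Si9, the ring carbon attached to Si9 and the methyl group on C4 all keep their bonds.

What is new in the product? O1 now bridges Si9 and C4, and C4 bears two bonds as drawn, one to O1 and one to its methyl group, which makes it a carbene centre.

On geometries from B3LYP-D3(BJ)/def2-SVP throughout: electronic energies in the gas phase, with barriers from the reactant at its lowest located minimum. The barrier of this step: 35.0 kcal/mol at B3LYP-D3(BJ)/def2-SVP; 31.3 kcal/mol at B3LYP-D3(BJ)/def2-TZVP; the move, -3.7 kcal/mol. Among the 77 steps of its class computed alike the median move is -3.6 kcal/mol; between -4.1 kcal/mol and -3.2 kcal/mol lie eight of ten: this step lies inside that span. The barrier at B3LYP-D3(BJ)/def2-SVP with the class's median added came within 0.5 kcal/mol of the barrier at B3LYP-D3(BJ)/def2-TZVP in eight of ten or more of these steps: allow for as much on a next step of the class. For this step too the sum came within the allowance: 31.4 kcal/mol, 0.1 kcal/mol from its barrier at B3LYP-D3(BJ)/def2-TZVP; without the median added the miss is 3.7 kcal/mol; this step is one of the 77 steps counted.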